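`C[Si](C)(C)[N:1]=[N+:5]=[N-:7].C[C:3](C=O)=[CH2:9]>>C[Si](C)(C)[N:1]1[N:5]=[N:7][CH2:9][C@:3]1(C)C=O`

`C[Si](C)(C)[N:1]=[N+:5]=[N-:7].C[C:3](C)=[CH2:9]>>C[Si](C)(C)[N:1]1[N:5]=[N:7][CH2:9][C:3]1(C)C`

One class holds both reactions shown: taken from left to right as drawn, either one is a 1,3-dipolar cycloaddition of an azide to an alkene.

One group is swapped: the formyl member has a formyl group on C3 where the methyl member has a methyl group. On the left-hand side of each reaction stand two molecules, trimethylsilyl azide and an alkene. The azide is the same in both members, a chain of N1, N5 and N7 with silicon on N1, a formal plus charge on N5 and a formal minus charge on N7. The alkene has its double bond between C3 and C9, with C9 a bare methylene end; C3 carries the varied group and a methyl group. On the right-hand side stands one molecule, a five-membered ring of N1, N5, N7, C9 and C3, with the formal charges gone. Two bonds form, the same two in both members: N1-C3 and N7-C9. No bond breaks as drawn. N1-N5 drops to a single bond, and C3-C9 drops to a single bond. The varied group sits directly on C3, an atom whose bonds change: on the left-hand side on the alkene carbon, on the right-hand side on the ring carbon bonded to N1.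

What is compared throughout is the electronic reaction energy at B3LYP-D3(BJ)/def2-SVP; a reaction energy is, for both members, the difference between the separate, relaxed molecules of the two sides, left-hand side subtracted from right-hand side; lower means further towards the negative; at 1.0 kcal/mol or less apart, two reaction energies are too close to call; the same structures, those optimised in the gas phase, are used in both media.

For the reaction energy in the gas phase the calculation returns -18.3 kcal/mol for the formyl member and -20.4 kcal/mol for the methyl member, so that the methyl member lies 2.1 kcal/mol lower.

In a conductor-like polarizable continuum model of acetonitrile the formyl member shows a reaction energy of -18.8 kcal/mol, the methyl member one of -22.0 kcal/mol: the methyl member is lower in reaction energy by 3.2 kcal/mol.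

The difference, the methyl member's reaction energy less the formyl member's, is what a formal exchange would cost or give: the methyl member's reaction forwards together with the formyl member's backwards.

On going from the gas phase to the conductor-like model of acetonitrile the reaction energy of the formyl member shifts by -0.5 kcal/mol, the one of the methyl member by -1.6 kcal/mol; with its sign, the difference is -2.1 kcal/mol before and -3.2 kcal/mol after the change, 1.1 kcal/mol apart.

Within the class (837 counted pairs from 758 reactions), a reaction energy shifts by 1.0 kcal/mol in the median, a difference by 0.5 kcal/mol (sizes only); eight in ten differences change by 1.3 kcal/mol at most; a lower member is named in the gas phase in 574 pairs; in the conductor-like model of acetonitrile that member stays lower in 505, gives way in 8, and the call is too close in 61; this pair is one of the pairs counted for the class.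

If a further pair from the class is to be judged, take the difference in the conductor-like model of acetonitrile to be its value in the gas phase: within 1.3 kcal/mol of that value eight times out of ten; the lower member stays the lower in 505 of 574 pairs that can be ranked; a difference changes by 0.5 kcal/mol in the median, a reaction energy on its own shifts by 1.0 kcal/mol: at least twice as much; the 1.3 kcal/mol reflects how the differences scatter, not how accurate the continuum model is.

For this pair the rule is off by 1.1 kcal/mol, a miss within the 1.3 kcal/mol that covers eight pairs in ten; and the methyl member keeps the lower reaction energy from the gas phase to the conductor-like model of acetonitrile.

How often such an estimate holds was counted on some computed cases of the class; for further cases it may hold less often.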